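What does the drawing commit to, and what does it leave open? The reactant `O=[c:3]1[o:9][c:7](-c2ccc(Oc3ccccc3)cc2)[n:4][s:2]1` holds a five-membered ring. C3 carries the exocyclic carbonyl oxygen and is bonded to S2 and O9. C7 carries an aryl ring with a phenoxy group para to the point of attachment, and it is bonded to O9 and N4. N4 and S2 are bonded to each other. One carbon of the ring thus bears the aryl group and the other the carbonyl oxygen.

The whole step as drawn is `O=[c:3]1[o:9][c:7](-c2ccc(Oc3ccccc3)cc2)[n:4][s:2]1>>O=[C:3]=[O:9].c1ccc(Oc2ccc([C:7]#[N+:4][S-:2])cc2)cc1`. The step drawn here, read from left to right, is a loss of carbon dioxide from a 1,3,4-oxathiazol-2-one to a nitrile sulfide. Set the two sides against each other and C7-O9 and S2-C3 break. C3-O9 rises to a double bond in the carbon dioxide. C7 and N4 are drawn triply bonded in the other fragment, with S2 as its negative end.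

What should one make of the two breaking bonds before any number arrives? The forecaster thought S2-C3 would be the weak one, with the lone pairs on S2 ready to become the anionic end of the dipole. C7-O9 was expected to be shorter and stronger. The forecaster reasoned that S2-C3 would therefore stretch first and that C7-O9 would come after it. The forecaster argued that the nitrile sulfide would be a high-energy dipole and the carbon dioxide very stable. It concluded that the step would be modestly uphill and that the transition state would be central. The forecaster pictured a single saddle with no intermediate, a path in one stage. It also guessed a figure for the barrier.

Now to the calculation. Barriers are counted from the minimum at the reactant end of the path; unless something else is named they are given in electronic energy, in the gas phase, at B3LYP-D3(BJ)/def2-SVP. Bond orders are Wiberg bond orders in the IAO basis.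

Where do C7-O9 and S2-C3 stand near the start of the stretch? At 1% of the stretch of the path in which the bonds change the electronic energy at B3LYP-D3(BJ)/def2-SVP in the gas phase is 6.5 kcal/mol above the minimum at the reactant end of the path, with C7-O9 at 1.45 Å (bond order 0.95), S2-C3 at 1.84 Å (0.98).

How high is the saddle point? The calculation finds a barrier of 33.4 kcal/mol in electronic energy above the minimum at the reactant end of the path at B3LYP-D3(BJ)/def2-SVP in the gas phase. Beside it stands a barrier of 40.4 kcal/mol in electronic energy above the minimum at the reactant end of the path at ωB97M-V/def2-TZVP//B3LYP-D3(BJ)/def2-SVP in the gas phase. For the height, the blind forecast of 33.0 kcal/mol for the barrier in electronic energy above the minimum at the reactant end of the path at B3LYP-D3(BJ)/def2-SVP in the gas phase lies 0.4 kcal/mol under the calculated value and counts as a hit.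

Where does the transition state lie? The transition state comes at 47% of the stretch of the path in which the bonds change. The blind forecast that the transition state would be central does not hold: judged by how far the bond changes have come, the transition state is late.

Which bond moves first, C7-O9 or S2-C3? The forecast that S2-C3 would change before C7-O9 along the path does not hold: along the path C7-O9 changes before S2-C3. At which point is each of them half changed? C7-O9 is half changed at 31% of the stretch of the path in which the bonds change; S2-C3 is half changed at 49% of that stretch.

What do C7-O9 and S2-C3 look like just beyond the saddle point? At 51% of the stretch of the path in which the bonds change the electronic energy at B3LYP-D3(BJ)/def2-SVP in the gas phase is 33.2 kcal/mol above the minimum at the reactant end of the path, with C7-O9 at 2.10 Å (bond order 0.22), S2-C3 at 2.20 Å (0.50). At 51% of that stretch the path is not yet at its end: the energy there lies 24.6 kcal/mol above the minimum at the product end of the path. The calculation puts the step at an 8.6 kcal/mol reaction energy in electronic energy between the minima at the two ends of the path at B3LYP-D3(BJ)/def2-SVP in the gas phase.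

How many stages does the path have? The blind forecast that the path would run in one stage holds: the path runs in one stage.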